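The forecaster thought of a nitrone and an alkyne the moment it saw the two structures. Here is what it saw, as you should see it too: `CC(C)(C)[N+:9](=[CH2:3])[O-:8].FC[C:2]#[CH:4]>>CC(C)(C)[N:9]1[CH2:3][CH:4]=[C:2](CF)[O:8]1`. As drawn, from left to right, this step is a 1,3-dipolar cycloaddition of a nitrone to an alkyne. Partner A is `[CH2:3]=[N+:9]([O-:8])C(C)(C)C`, which bears C3, O8 and N9, and partner B is `[CH:4]#[C:2]CF`, which bears C2 and C4.

Read the drawing with me. In partner A, C3 is a methylene carbon joined by a double bond to N9. N9 bears a tert-butyl group and a formal positive charge, and O8 on N9 carries a formal negative charge. In partner B, C4 is the terminal carbon of the triple bond and still has its hydrogen, while C2 is the internal carbon and bears the fluoromethyl group. Which bonds must form? Two of them, C3-C4 and O8-C2. Now trace the ring of the product: N9, C3, C4, C2, O8 and back to N9, five atoms. C3-N9 drops to a single bond, C4-C2 drops from a triple to a double bond, and the formal charges are gone on the product side.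

What should the two new bonds look like at the transition state? The forecaster reasoned that the nitrone frontier orbital had its larger coefficient on carbon. It pictured the terminal alkyne carbon as the more accessible end. The forecaster concluded that the carbon-carbon bond should be the shorter of the two, with the carbon-oxygen bond the longer.

How high should the barrier be? The forecaster judged alkynes less reactive than alkenes toward nitrones because of the lost linear geometry and the weaker initial overlap. It reasoned that bringing two molecules together would add a penalty to the free energy. The fluoromethyl group was expected to help the reaction a little, with its fluorine one carbon removed from the triple bond. The tert-butyl group was expected to have a weak influence on the two forming bonds.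

And what should the transition state look like as a whole? The forecaster argued that a strongly exothermic addition to an alkyne should have an early saddle point.

Keep those expectations in mind, and let us turn to the calculation. You start at the saddle point itself, which has a single imaginary frequency of 398i cm-1. What motion does that mode describe? Of the stretching of the two forming bonds in the imaginary mode, C3-C4 makes up 71%. Where does C3-C4 stand? The optimised structure has a C3-C4 distance of 2.11 Å at the transition state. The forecast of 2.20 Å for C3-C4 is 0.09 Å longer than the calculated value and counts as a hit. And the other forming bond? The saddle point shows an O8-C2 distance of 2.18 Å, and the forecast of 2.42 Å for O8-C2 is 0.24 Å longer than the calculated value. For scale, take a C3-C4 distance of 1.50 Å at the product end of the path and an O8-C2 distance of 1.36 Å.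

What does it cost to reach this geometry? One convention before the energies: unless something else is named, barriers are counted from the separated molecules and given in free energy (low modes after Grimme, 1 M), in the gas phase, at B3LYP-D3(BJ)/def2-TZVP//B3LYP-D3(BJ)/def2-SVP. The bill opens with 11.5 kcal/mol of electronic energy to distort partner A into its transition-state shape at B3LYP-D3(BJ)/def2-SVP in the gas phase. Next comes 9.5 kcal/mol of electronic energy to distort partner B into its transition-state shape at B3LYP-D3(BJ)/def2-SVP in the gas phase. Against these stands an electronic interaction energy of -16.4 kcal/mol between the two distorted partners at the transition state at B3LYP-D3(BJ)/def2-SVP in the gas phase. The electronic climb comes out as a barrier of 4.5 kcal/mol at B3LYP-D3(BJ)/def2-SVP in the gas phase, in electronic energy, above the separated molecules. Once free energy is counted, the calculation arrives at a barrier of 21.1 kcal/mol at B3LYP-D3(BJ)/def2-TZVP//B3LYP-D3(BJ)/def2-SVP in the gas phase, in free energy (low modes after Grimme, 1 M), above the separated molecules. The blind forecast of 24.0 kcal/mol for the barrier in free energy (low modes after Grimme, 1 M) above the separated molecules at B3LYP-D3(BJ)/def2-TZVP//B3LYP-D3(BJ)/def2-SVP in the gas phase lies 2.9 kcal/mol over the calculated value.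

Where does the product lie? The calculation has a -29.2 kcal/mol reaction energy at B3LYP-D3(BJ)/def2-TZVP//B3LYP-D3(BJ)/def2-SVP in the gas phase, in free energy (low modes after Grimme, 1 M), between the separate, relaxed molecules of the two sides. And the frontier orbitals of the two partners? The gap from the HOMO of partner B to the LUMO of partner A at B3LYP-D3(BJ)/def2-SVP, 7.2 eV, is larger than the gap from the HOMO of partner A to the LUMO of partner B at B3LYP-D3(BJ)/def2-SVP, 6.1 eV.

How far have the bonds come at the saddle point? Bond orders are Wiberg bond orders in the IAO basis, at B3LYP-D3(BJ)/def2-SVP. The forming bonds stand at a C3-C4 bond order of 0.39 at the transition state and an O8-C2 bond order of 0.28. The bonds present from the start show a C3-N9 bond order of 1.39, a C4-C2 bond order of 2.47 and an N9-O8 bond order of 1.24. C3-C4 has made 38% of its change in bond order, and O8-C2 has made 26% of its change in bond order. The two forming bonds have made 32% of their change in bond order on average. As to the look of the saddle point, the blind forecast that the transition state would be early holds: the saddle point is early.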